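The question is how high the barrier of this step stands and what that one word covers. In the reactant, drawn with its product in `C/[N:2]=[CH:3]/[CH:4]=[CH:1]\[O:6][C:8](=O)c1ccc(C#N)cc1>>C[N:2](/[CH:3]=[CH:4]\[CH:1]=[O:6])[C:8](=O)c1ccc(C#N)cc1`, a methyl group sits on N2, which is double-bonded to C3; C3 is joined to C4, C4 is double-bonded to C1, and C1 carries O6. O6 bears C8, the carbonyl carbon of an ester group whose aryl ring carries a cyano group. The drawing requires that N2-C8 forms and O6-C8 breaks. Along the chain, C3-C4 rises to a double bond and C1-O6 rises to a double bond, while N2-C3 drops to a single bond and C4-C1 drops to a single bond. As drawn, from left to right, this step is a 1,5-shift of an acyl group from oxygen to nitrogen.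

From the structures one would expect a single transition state with tetrahedral character developing at C8. The forecaster reasoned that the imine nitrogen should be a reasonable nucleophile for C8. The enol oxygen should leave well, with its developing negative charge delocalized toward C4. The cyano group was expected to make C8 more electrophilic and to lower the barrier modestly. The forecaster argued that charge separation in the transition state should still cost energy. For the reaction energy, the forecaster reasoned that the product should gain an amide and a carbon-oxygen double bond at the price of an enol ester and a carbon-nitrogen double bond. The forecaster thought that a carbonyl double bond should be stronger than an imine double bond, and that the amide should gain more than the ester would lose. The forecaster concluded that the step should be clearly downhill.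

What follows is electronic energy at ωB97M-V/def2-TZVP on geometries from B3LYP-D3(BJ)/def2-SVP in the gas phase wherever nothing else is named, with each barrier counted from the reactant at its lowest located minimum. For the saddle point of this step, the calculation arrives at a barrier of 12.9 kcal/mol in electronic energy above the reactant at its lowest located minimum at ωB97M-V/def2-TZVP//B3LYP-D3(BJ)/def2-SVP in the gas phase. The blind forecast of 24.0 kcal/mol for the barrier in electronic energy above the reactant at its lowest located minimum at ωB97M-V/def2-TZVP//B3LYP-D3(BJ)/def2-SVP in the gas phase came out 11.1 kcal/mol too high.

The same saddle point carries other numbers in other kinds of energy. With zero-point energy included, the step has a barrier of 12.7 kcal/mol in electronic energy with zero-point energy above the reactant at its lowest located minimum at ωB97M-V/def2-TZVP//B3LYP-D3(BJ)/def2-SVP in the gas phase. Enthalpy brings a barrier of 12.0 kcal/mol in enthalpy above the reactant at its lowest located minimum at ωB97M-V/def2-TZVP//B3LYP-D3(BJ)/def2-SVP in the gas phase. The free energy of activation is the free-energy difference between the transition state and the reactant, the quantity that enters the rate constant of transition-state theory. The harmonic treatment gives a barrier of 14.7 kcal/mol in free energy (harmonic, 1 atm) above the reactant at its lowest located minimum at ωB97M-V/def2-TZVP//B3LYP-D3(BJ)/def2-SVP in the gas phase. The change of standard state gives a barrier of 14.7 kcal/mol in free energy (harmonic, 1 M) above the reactant at its lowest located minimum at ωB97M-V/def2-TZVP//B3LYP-D3(BJ)/def2-SVP in the gas phase. With the low modes handled after Grimme, the step shows a barrier of 14.1 kcal/mol in free energy (low modes after Grimme, 1 atm) above the reactant at its lowest located minimum at ωB97M-V/def2-TZVP//B3LYP-D3(BJ)/def2-SVP in the gas phase. The same treatment at the other standard state leaves a barrier of 14.1 kcal/mol in free energy (low modes after Grimme, 1 M) above the reactant at its lowest located minimum at ωB97M-V/def2-TZVP//B3LYP-D3(BJ)/def2-SVP in the gas phase.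

What remains is where the step leads. The path has a reaction energy of -5.4 kcal/mol in electronic energy between the minima at the two ends of the path at B3LYP-D3(BJ)/def2-SVP in the gas phase. The path also has a reaction energy of -4.0 kcal/mol in electronic energy between the minima at the two ends of the path at ωB97M-V/def2-TZVP//B3LYP-D3(BJ)/def2-SVP in the gas phase. The step has a reaction energy of -3.2 kcal/mol in electronic energy between the separate, relaxed molecules of the two sides at ωB97M-V/def2-TZVP//B3LYP-D3(BJ)/def2-SVP in the gas phase. The blind forecast of -13.0 kcal/mol for the reaction energy in electronic energy between the separate, relaxed molecules of the two sides at ωB97M-V/def2-TZVP//B3LYP-D3(BJ)/def2-SVP in the gas phase came out 9.8 kcal/mol too low.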